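Notes to self on the cycloaddition of `CC(=O)[C:3]#[N+:8][O-:6]` and `COB(OC)[C:2]#[CH:7]`. Begin with the ring in which the bonds change: the reacting atoms C3, N8, O6, C2 and C7 form a ring of five atoms at the transition state. Three of them, C3, N8 and O6, come from the nitrile oxide, which carries an acetyl group on C3, a formal positive charge on N8 and a formal negative charge on O6. The other two, C2 and C7, are the alkyne carbons of the second molecule. C2 carries the boron with its two methoxy groups, and C7 carries a hydrogen.

The product is `COB(OC)[c:2]1[o:6][n:8][c:3](C(C)=O)[cH:7]1`, a five-membered ring with one oxygen and one nitrogen next to each other. Reading reactants against product: C3-C7 forms and O6-C2 forms. So the boron-bearing carbon ends up next to the ring oxygen, and the carbon with the hydrogen ends up between C2 and C3. In the drawing the triple bonds C3-N8 and C7-C2 are both gone from the product ring.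

Questions to carry along the path. How high is the barrier? Where on the path does the transition state lie? Do the two new bonds change together or one after the other? How do the two new bonds stand at the product end?

Conventions, so I do not mix things up later: barriers are counted from the complex of the two partners; unless something else is named they are given in electronic energy, in the gas phase, at B3LYP-D3(BJ)/def2-SVP. Also, the bond orders are of Wiberg's kind, in the IAO basis.

Barrier. The path itself has a barrier in electronic energy above the complex of the two partners at B3LYP-D3(BJ)/def2-SVP in the gas phase that comes to 9.0 kcal/mol. A single point on the same geometry gives a barrier in electronic energy above the complex of the two partners at ωB97M-V/def2-TZVP//B3LYP-D3(BJ)/def2-SVP in the gas phase that comes to 11.9 kcal/mol.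

Location of the saddle point: the transition state lies at 16% of the stretch of the path in which the bonds change.

Now walk along from the reactant end. The thing to look at is the pair of contacts, carbon to carbon on one side of the ring and oxygen to carbon on the other, each with its length and bond order. For the next stop, at 25% of the stretch of the path in which the bonds change the electronic energy at B3LYP-D3(BJ)/def2-SVP in the gas phase is 7.2 kcal/mol above the complex of the two partners, with C3-C7 at 1.98 Å (bond order 0.44), O6-C2 at 2.65 Å (0.19).

Next, look at the same two contacts at the far end of the stretch, where the ring of the product is the thing to compare with, and at the energy there. In the calculation, at 98% of that stretch the energy is -60.6 kcal/mol, with C3-C7 at 1.44 Å (bond order 1.18), O6-C2 at 1.48 Å (1.01).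

That leaves the question of sequence between the two new bonds. Followed over the whole stretch, along the path O6-C2 lags behind C3-C7.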